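Which groups sit on or next to the reacting atoms? The structures as drawn carry the answer: `[CH:1]#[N+:3][CH2-:4].O=C(c1ccco1)[CH:5]=[CH2:8]>>O=C(c1ccco1)[C@H:5]1[CH2:4][N:3]=[CH:1][CH2:8]1`.

The step drawn here, read from left to right, is a 1,3-dipolar cycloaddition of a nitrile ylide to an alkene.

What does the ylide `[CH:1]#[N+:3][CH2-:4]` bring to the step? It is a chain of three heavy atoms. C1 bears one hydrogen and is triple-bonded to N3, which carries a formal positive charge. N3 is bonded to C4, a methylene carbon with a formal negative charge. Each end of the chain carries hydrogen and nothing else.

What does the alkene `[CH2:8]=[CH:5]C(=O)c1ccco1` bring? Its double bond joins C5 and C8. C8 is a terminal methylene carbon with two hydrogens. C5 bears one hydrogen and a ketone carbonyl group. The carbonyl carbon is in turn bonded to a furan ring, at the ring carbon next to the ring oxygen. The carbonyl group, which carries the furan ring, therefore stands directly on one reacting carbon of the alkene, and C8 has no group of its own.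

Which atoms become bonded? Two bonds form. C1-C8 joins the hydrogen-bearing end of the ylide to the methylene end of the alkene. C4-C5 joins the methylene end of the ylide to the carbon that bears the ketone group. C8-C5 drops to a single bond.

What is new in the product `O=C(c1ccco1)[C@@H:5]1[CH2:8][CH:1]=[N:3][CH2:4]1`? It holds a new five-membered ring of C1, N3, C4, C5 and C8, with a carbon-nitrogen double bond between N3 and C1 and no formal charges. C5 is now its one stereocentre, and it bears the ketone group and one hydrogen.

Geometries from B3LYP-D3(BJ)/def2-SVP; on them electronic energies in the gas phase, barriers from the complex of the two partners. From the separated molecules this step's barrier at B3LYP-D3(BJ)/def2-SVP reads -3.9 kcal/mol: the minus sign means that the saddle point lies below them; they first bind to a complex 5.9 kcal/mol below them, and from that complex the barriers here are counted. One caution: in a basis of this size each partner borrows the other's basis functions once the two are close, which lowers the complex and the transition state by a few kcal/mol against the separated molecules (basis-set superposition).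

From B3LYP-D3(BJ)/def2-SVP to ωB97M-V/def2-TZVP this step's barrier goes from 2.0 kcal/mol to 3.0 kcal/mol: by +1.0 kcal/mol. The class's own record, 193 steps computed alike: a median move of +1.3 kcal/mol, eight of ten from +0.5 kcal/mol to +1.9 kcal/mol: this step lies inside that span. The barrier at B3LYP-D3(BJ)/def2-SVP with the class's median added came within 0.8 kcal/mol of the barrier at ωB97M-V/def2-TZVP in eight of ten or more of these steps: allow for as much on a next step of the class. On this step itself 2.0 kcal/mol with the median added gives 3.3 kcal/mol, 0.3 kcal/mol from the 3.0 kcal/mol at ωB97M-V/def2-TZVP: within that allowance; without the median added the miss is 1.0 kcal/mol; this step is one of the 193 steps counted.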